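`CS[C:2]([O:6][C@@H:1](CC(=O)C(F)(F)F)[CH2:7]C)=[S:8]`

A: On C1 sit O6, a hydrogen and a methylene group leading to a trifluoromethyl ketone. Next to C1 stands C7, which bears a methyl group and H7. O6 leads on to C2, and C2 carries a double-bonded S8 and a methylthio group.

B: What is the step as drawn?

A: The reaction is `CS[C:2]([O:6][C@@H:1](CC(=O)C(F)(F)F)[CH2:7]C)=[S:8]>>C/[CH:7]=[CH:1]/CC(=O)C(F)(F)F.CS[C:2](=[O:6])[SH:8]`.

A: The step drawn here, read from left to right, is a Chugaev elimination.

B: Which bonds does the drawing change?

A: H7-S8 forms, while H7-C7 and C1-O6 break. C7-C1 rises to a double bond, O6-C2 gains double-bond character and C2-S8 drops to a single bond. H7, C7, C1, O6, C2 and S8 make up a ring of six atoms at the transition state.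

B: What would one expect from these structures, with no numbers yet?

A: The forecaster expected one transition state, no intermediate and a path in one stage.

B: And the sequence of the bonds?

A: The forecaster reasoned that S8 would have to acquire H7 before the oxygen could comfortably depart. H7-S8 should therefore form ahead of the C1-O6 cleavage.

B: How high would the barrier be, and where would the saddle point lie?

A: The forecaster guessed the barrier from comparable cyclic eliminations. It thought the secondary hydrogen and the mild inductive pull of the trifluoromethyl ketone would lower it slightly. It expected a central transition state, with bond making to S8 advanced and carbon-oxygen breaking lagging.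

B: On what footing do the energies and bond orders stand?

A: The setting, unless another is named: electronic energy, B3LYP-D3(BJ)/def2-SVP, the gas phase, with a barrier measured from the minimum at the reactant end of the path. The bond orders are of Wiberg's kind, in the IAO basis.

B: On to the path. Look at H7-S8, H7-C7 and C1-O6 at the start of the stretch: where do they stand?

A: 2% of the way along the stretch of the path in which the bonds change, the electronic energy at B3LYP-D3(BJ)/def2-SVP in the gas phase lies 16.0 kcal/mol above the minimum at the reactant end of the path; H7-S8 measures 2.28 Å (bond order 0.04), H7-C7 measures 1.10 Å (0.89), C1-O6 measures 1.57 Å (0.81).

B: Do H7-S8 and C1-O6 change together or one after the other?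

A: The blind forecast that H7-S8 would change before C1-O6 along the path does not hold: along the path C1-O6 changes before H7-S8. C1-O6 is half changed at 45% of the stretch of the path in which the bonds change, and H7-S8 is half changed at 68% of that stretch. Along the path H7-C7 lags behind C1-O6.

B: Now C1-O6 and H7-S8 again, with H7-C7 beside them: where do they stand at the next point?

A: 50% of the way along the stretch of the path in which the bonds change, the electronic energy at B3LYP-D3(BJ)/def2-SVP in the gas phase lies 32.0 kcal/mol above the minimum at the reactant end of the path; H7-S8 measures 1.95 Å (bond order 0.20), H7-C7 measures 1.17 Å (0.69), C1-O6 measures 2.02 Å (0.38). The point at 50% of that stretch is not the path's end: its energy stands 30.6 kcal/mol above the minimum at the product end of the path. The whole step comes to a reaction energy of 1.4 kcal/mol in electronic energy between the minima at the two ends of the path at B3LYP-D3(BJ)/def2-SVP in the gas phase.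

B: Where does the transition state lie?

A: The transition state comes at 57% of the stretch of the path in which the bonds change. The blind forecast that the transition state would be central holds: the three forming and breaking bonds have made 43% of their change in bond order at the transition state, on average: by that measure (under 40% early, over 60% late) it is central; where it lies on the way, in per cent of the stretch, is another measure.

B: Which of C1-O6 and H7-S8 is further along there?

A: At the transition state, H7-S8 is less advanced than C1-O6.

B: How many stages does the path have?

A: The blind forecast that the path would run in one stage holds: the path runs in one stage.

B: And how high is the barrier?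

A: The calculation gives a barrier that comes to 38.5 kcal/mol in electronic energy above the minimum at the reactant end of the path at ωB97M-V/def2-TZVP//B3LYP-D3(BJ)/def2-SVP in the gas phase. The path itself has a barrier that comes to 32.3 kcal/mol in electronic energy above the minimum at the reactant end of the path at B3LYP-D3(BJ)/def2-SVP in the gas phase. The blind forecast of 34.0 kcal/mol for the barrier in electronic energy above the minimum at the reactant end of the path at B3LYP-D3(BJ)/def2-SVP in the gas phase turned out 1.7 kcal/mol too high, which counts as a hit.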